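In the step drawn as `CC(=O)O[C@H]([C:7](C(=O)c1ccc(cc1)OC)=[CH2:8])c1ccc(cc1)[N+](=O)[O-].C[CH:3]C>>[C:7]([C@@H](OC(=O)C)c1ccc(cc1)[N+](=O)[O-])(C(=O)c1ccc(OC)cc1)[CH2:8][CH:3](C)C`, C7 bears the carbonyl carbon of a ketone whose other side is a methoxy-substituted benzene ring, and it also bears a carbon that carries an acetoxy group and a nitrophenyl ring. C8, at the other terminus of the double bond, carries two hydrogens. C3 is the radical centre of the isopropyl radical and carries two methyl groups.

As drawn, the step is an attack of a carbon radical on the methylene end of an alkene that bears a carbonyl group. One new bond forms, C8-C3, and C8-C7 becomes single.

The forecaster reasoned that the two methyl groups would make the radical nucleophilic, with a singly occupied orbital well matched to the acceptor orbital of the alkene conjugated to the ketone. Attack at C8 should be open, and it should place the new radical on C7 next to the carbonyl group. The forecaster expected the nitrophenyl-bearing carbon to make the alkene more electrophilic. The forecaster expected a strongly exothermic step with an early transition state. It reasoned that polar charge transfer would lower the intrinsic barrier. The forecaster argued that attraction between the two partners must be partly given up at the saddle point. It expected a further cost in entropy that would be smaller than in a true bimolecular association.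

The drawn double bond of the substrate shows C8-C7 of length 1.33 Å in the path's first minimum. The calculation then sets a C8-C3 distance of 2.40 Å at the saddle beside C8-C7 at 1.35 Å at the transition state. The guess of 2.35 Å for C8-C3 is 0.05 Å shorter than the calculated value. The two single bonds of the new radical show C8-C3 of length 1.54 Å at the product end and a C8-C7 distance of 1.49 Å at the path's product end.

For the height of the step, barriers count from the partners' complex, as gas-phase free energy (1 atm, 298 K, low modes after Grimme). Behind both energies and geometries stands OrbMol v2 (a neural network potential). The climb comes out as a 5.3 kcal/mol barrier. The step as a whole has a -25.6 kcal/mol reaction energy from start to end of the path. The blind forecast of 6.5 kcal/mol for the barrier lies 1.2 kcal/mol over the calculated value. One arrangement and conformer of the partners was followed, and a lower one may exist. The potential stands in for ωB97M-V/def2-TZVPD.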